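The forecaster could see the drawing, with the changing bonds marked, and it could see nothing of the calculation: no energy, no distance, no bond order. The drawing is `C[S:9][O:2][CH2:8][C:3]#[C:5]c1ccccc1>>C[S@:9](=[O:2])[C:5](c1ccccc1)=[C:3]=[CH2:8]`. Read it the way you would read any scheme on a whiteboard. On the left a methyl group sits on S9, S9 is bonded to O2, O2 to the methylene carbon C8, and C8 to C3. C3 is joined by a triple bond to C5, and C5 carries the phenyl ring. On the right S9 keeps its methyl group, holds O2 by a double bond and has picked up C5. C5 still carries the phenyl ring, and C5, C3 and C8 now make up an allene with a methylene end. So C5-S9 forms and C8-O2 breaks. C3-C8 rises to a double bond, O2-S9 rises to a double bond and C5-C3 drops to a double bond. The chain S9, O2, C8, C3, C5 closes on itself when sulfur reaches over to C5, so these five atoms make the ring of the transition state.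

As drawn, from left to right, this step is a [2,3]-sigmatropic rearrangement of a propargylic sulfenate to an allenyl sulfoxide.

The forecaster reasoned that the step should have a strong pull behind it. It argued that a weak sulfur-oxygen single bond would give way to a sulfoxide bond with considerable double-bond character. It reasoned that the alkyne would turn into an allene conjugated with the phenyl ring on C5. The forecaster thought the phenyl group should ease the climb as sulfur began to bond at C5. The forecaster judged that the barrier should be low. The forecaster concluded that a clearly exothermic step and a compact ring should mean an early transition state. The carbon-oxygen bond at C8 was expected to have moved only a short way from its resting length. The new carbon-sulfur bond would still be long, nearer a van der Waals contact than a covalent distance.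

Now to the calculation, and the height of the climb. What follows is electronic energy at ωB97X-D/def2-TZVP on geometries from B3LYP-D3(BJ)/def2-SVP in the gas phase, with each barrier counted from the reactant at its lowest located minimum, wherever nothing else is named. The climb to the transition state comes out as a barrier of 22.9 kcal/mol above the reactant at its lowest located minimum, in electronic energy at ωB97X-D/def2-TZVP//B3LYP-D3(BJ)/def2-SVP in the gas phase. The blind forecast of 16.0 kcal/mol for the barrier in electronic energy above the reactant at its lowest located minimum at ωB97X-D/def2-TZVP//B3LYP-D3(BJ)/def2-SVP in the gas phase came out 6.9 kcal/mol too low. Over the whole step the calculation has a reaction energy of -2.7 kcal/mol between the reactant and the product, each at its lowest located minimum, in electronic energy at ωB97X-D/def2-TZVP//B3LYP-D3(BJ)/def2-SVP in the gas phase.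

Next, the geometry. For the new bond the optimised structures show C5-S9 measuring 2.31 Å at the transition state and C5-S9 measuring 1.87 Å at the product end of the path. The blind forecast of 2.45 Å for C5-S9 at the transition state came out 0.14 Å too long, which counts as a hit. Even so, the guess that this bond would be nearer a van der Waals contact than a covalent distance does not hold. On the oxygen side the path has C8-O2 measuring 1.43 Å at the reactant end of the path and C8-O2 measuring 1.91 Å at the transition state. The forecast of 1.85 Å for C8-O2 came out 0.06 Å too short, which counts as a hit. The path runs in one stage.

How far the bonds have come needs a common scale. Charges are IAO charges and bond orders are Wiberg bond orders in the IAO basis, at B3LYP-D3(BJ)/def2-SVP. Around the ring the calculation has C3-C8 with a bond order of 1.43 at the transition state, O2-S9 with a bond order of 1.13 and C5-C3 with a bond order of 2.23. The two bonds drawn as forming and breaking stand at C5-S9 with a bond order of 0.39 and C8-O2 with a bond order of 0.47. On sulfur the charge goes from 0.32 e on S9 at the reactant end of the path to 0.69 e on S9 at the transition state. The oxygen goes from -0.50 e on O2 at the reactant end of the path to -0.65 e on O2 at the transition state.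

Now the position of the transition state on the path. C5-S9 has covered 50% of the way to its product bond order, and C8-O2 has covered 51% of the way to its product bond order. At the transition state, C8-O2 and C5-S9 are about equally far along. On average the two forming and breaking bonds stand at 51% of their change in bond order at the transition state. The blind forecast that the transition state would be early does not hold: the transition state is central.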